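The forecaster saw the structures, the bonds that change, the level and the medium, and it saw no number of the calculation. The drawing is `COC(=O)[CH:4]=[N+:3]=[N-:2].C[C:7]#[CH:6]>>COC(=O)[C@@H:4]1[N:3]=[N:2][CH:6]=[C:7]1C`. As drawn, from left to right, this step is a 1,3-dipolar cycloaddition of a diazo compound to an alkyne. Partner A is `COC(=O)[CH:4]=[N+:3]=[N-:2]`, which bears N2, N3 and C4, and partner B is `[CH:6]#[C:7]C`, which bears C6 and C7.

In partner A, C4 carries a hydrogen and the ester group and is doubly bonded to N3, which carries the formal plus charge. N2, at the end of the chain, carries the formal minus charge. In partner B, C7 carries the methyl group and C6 carries the hydrogen, with the triple bond between them. Two bonds form, C4-C7 and N2-C6, so a ring of five atoms closes from C4, N3, N2, C6 and C7. In the drawn product C4-N3 drops to a single bond and the triple bond C7-C6 becomes a double bond. The ester group stays on C4 and the methyl group stays on C7. The transition state at issue is the s-trans one, with the carbonyl oxygen of the ester on the side of its bond to C4 away from the double bond C4-N3.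

The forecaster reasoned that the ester group would pull down the frontier orbitals of partner A. It expected C4 to act as the electrophilic end, with the alkyne giving up electrons, but it was probably mistaken about C4, since the carbon of a diazo compound is normally the nucleophilic end and the terminal nitrogen the electrophilic one. It thought the pairing of C4 with the methyl-bearing C7 would be a poorer orbital match than the other way round. The forecaster argued that an alkyne would also be a weaker partner than an alkene because the triple bond would have to distort. The forecaster concluded that these points would push the barrier up. The forecaster expected C4-C7 to be further on at the transition state, where the supposedly electrophilic C4 would meet the alkyne. The forecaster assumed that N2 would be the less reactive end and that N2-C6 would trail. The forecaster pictured both new bonds as still weak at the transition state, so it judged the transition state to be early.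

Now to the calculation. There the path has a single stage, and the transition state at its top has a single imaginary frequency of 493i cm-1.

Next comes the energy bill. Unless something else is named, an energy here is an electronic energy at M06-2X/def2-TZVP on geometries from B3LYP-D3(BJ)/def2-SVP in the gas phase and a barrier is counted from the separated molecules. Bending each partner into its shape at the transition state is one entry on the bill, and the contact between the bent partners is the other. The 22.3 kcal/mol of electronic energy to distort partner A, the 11.1 kcal/mol of electronic energy to distort partner B and the electronic interaction energy of -16.8 kcal/mol between them add up to the barrier of 16.6 kcal/mol in electronic energy above the separated molecules at B3LYP-D3(BJ)/def2-SVP in the gas phase. The electronic distortion energy of partner B at B3LYP-D3(BJ)/def2-SVP in the gas phase, 11.1 kcal/mol, is smaller than that of partner A, 22.3 kcal/mol. The figure to carry away is a barrier that comes to 22.9 kcal/mol above the separated molecules, in electronic energy at M06-2X/def2-TZVP//B3LYP-D3(BJ)/def2-SVP in the gas phase. The blind forecast of 22.5 kcal/mol for the barrier in electronic energy above the separated molecules at M06-2X/def2-TZVP//B3LYP-D3(BJ)/def2-SVP in the gas phase proved 0.4 kcal/mol too low, which counts as a hit. Between the two ends of the step stands a reaction energy that comes to -42.2 kcal/mol between the separate, relaxed molecules of the two sides, in electronic energy at M06-2X/def2-TZVP//B3LYP-D3(BJ)/def2-SVP in the gas phase.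

Take C4-C7, the new bond between the two carbons. The ring ends up with a C4-C7 distance of 1.51 Å at the product end of the path. The optimised structure has a C4-C7 distance of 2.28 Å at the transition state. The forecast of 2.22 Å for C4-C7 proved 0.06 Å too short, which counts as a hit.

Now N2-C6, the new bond between nitrogen and carbon. The finished ring has an N2-C6 distance of 1.42 Å at the product end of the path. The computed saddle point shows an N2-C6 distance of 2.18 Å at the transition state. The forecast of 2.50 Å for N2-C6 proved 0.32 Å too long.

The motion over the top is shared out between these two bonds. C4-C7 makes up 58% of the stretching of the two forming bonds in the imaginary mode, and N2-C6 makes up 42% of the stretching of the two forming bonds in the imaginary mode.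

That leaves the question of how far each bond has come. Bond orders are Wiberg bond orders in the IAO basis and charges are IAO charges, at B3LYP-D3(BJ)/def2-SVP. The two new bonds appear as C4-C7 with a bond order of 0.29 at the transition state and N2-C6 with a bond order of 0.32. Among the bonds already present in the partners, the same structure has C4-N3 with a bond order of 1.24, C7-C6 with a bond order of 2.51 and N3-N2 with a bond order of 2.29. The bond order of C4-C7 at the transition state, 0.29, and that of N2-C6, 0.32, are about the same. C4-C7 stands at 30% of its change in bond order at the transition state, and N2-C6 stands at 29% of its change in bond order. On average the two forming bonds stand at 29% of their change in bond order. The structure has a synchronicity of 0.99 at the transition state. C4-C7 and N2-C6 are about equally far along at the transition state. The blind forecast that the transition state would be early holds: this is an early transition state.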